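In `O=C[C:9]([CH:2]=[CH2:4])=[CH2:3].COC(=O)C[CH:8]=[O:5]>>COC(=O)C[C@@H:8]1[CH2:4][CH:2]=[C:9](C=O)[CH2:3][O:5]1`, the bonds to be made are C4-C8 and C3-O5. C8-O5 drops to a single bond, C4-C2 and C9-C3 each drop to a single bond, and C2-C9 rises to a double bond. The product carries a six-membered ring of C8, C4, C2, C9, C3 and O5, with the formyl group on C9 and the ester side chain on C8.

The step drawn here, read from left to right, is a hetero-Diels-Alder reaction of a diene with a heterodienophile.

The transition state is endo, and its reacting atoms form a ring of six atoms. How high is the barrier at this one saddle point? How many different numbers can be quoted for that same structure, and which way does the barrier move with each change in the kind of energy?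

For the numbers quoted here, energies are given in electronic energy at ωB97M-V/def2-TZVP//B3LYP-D3(BJ)/def2-SVP in the gas phase and a barrier is counted from the separated molecules, unless something else is named. The starting figure is a barrier of 19.4 kcal/mol at ωB97M-V/def2-TZVP//B3LYP-D3(BJ)/def2-SVP in the gas phase, in electronic energy, above the separated molecules. Zero-point energy comes next, with a barrier of 21.7 kcal/mol at ωB97M-V/def2-TZVP//B3LYP-D3(BJ)/def2-SVP in the gas phase, in electronic energy with zero-point energy, above the separated molecules. Going on to enthalpy, the same saddle point has a barrier of 20.6 kcal/mol at ωB97M-V/def2-TZVP//B3LYP-D3(BJ)/def2-SVP in the gas phase, in enthalpy, above the separated molecules. Free energy then brings a barrier of 35.3 kcal/mol at ωB97M-V/def2-TZVP//B3LYP-D3(BJ)/def2-SVP in the gas phase, in free energy (harmonic, 1 atm), above the separated molecules.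

The treatment of low modes after Grimme places the entropy of each vibration between that of a harmonic oscillator and that of a free rotor, closer to the rotor the softer the vibration, while zero-point energy and enthalpy stay harmonic. With that treatment the calculation arrives at a barrier of 36.0 kcal/mol at ωB97M-V/def2-TZVP//B3LYP-D3(BJ)/def2-SVP in the gas phase, in free energy (low modes after Grimme, 1 atm), above the separated molecules.

The standard state is the remaining choice. With harmonic vibrations, the free energy at the second standard state comes out as a barrier of 33.4 kcal/mol at ωB97M-V/def2-TZVP//B3LYP-D3(BJ)/def2-SVP in the gas phase, in free energy (harmonic, 1 M), above the separated molecules. The low-mode treatment at that standard state yields a barrier of 34.1 kcal/mol at ωB97M-V/def2-TZVP//B3LYP-D3(BJ)/def2-SVP in the gas phase, in free energy (low modes after Grimme, 1 M), above the separated molecules. Each of these figures belongs to the same saddle point and the same separated molecules.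

Where does the step lead once C4-C8 and C3-O5 have closed? The step has a reaction energy of -21.0 kcal/mol at ωB97M-V/def2-TZVP//B3LYP-D3(BJ)/def2-SVP in the gas phase, in electronic energy, between the minima at the two ends of the path. The calculation also gives a reaction energy of -18.7 kcal/mol at B3LYP-D3(BJ)/def2-SVP in the gas phase, in electronic energy, between the minima at the two ends of the path.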